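Which bonds have to be made and broken in `N=[C:6]=[NH:3].C[C:4](=[O:1])[OH:2]>>C[C:4]([O:1][C:6](=N)[NH2:3])=[O:2]`?

As drawn, from left to right, this step is an addition of a carboxylic acid to a carbodiimide over a ring of six, giving the O-acylisourea.

Two bonds form, N3-H2 and C6-O1, and one bond breaks, O2-H2.

What does each molecule bring to these bonds? In `N=[C:6]=[NH:3]`, C6 stands between two nitrogen atoms and is double bonded to each. N3 is one of them, and each nitrogen carries one hydrogen. In `C[C:4](=[O:1])[OH:2]`, C4 bears a methyl group, the carbonyl oxygen O1 and the hydroxyl oxygen O2, which carries H2.

Which drawn bonds change their order? N3-C6 drops to a single bond. O1-C4 drops to a single bond. C4-O2 rises to a double bond.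

What is new in `C[C:4](=[O:2])[O:1][C:6](=N)[NH2:3]`? O1 now bridges C4 and C6, and O2 is the carbonyl oxygen on C4. C6 bears O1, N3 and the unchanged doubly bonded nitrogen, while N3 bears the former H2 as its second hydrogen.

The two barriers told here count from the separated molecules; in this class two molecules meet at the saddle point; all at B3LYP-D3(BJ)/def2-SVP, geometries and harmonic frequencies too, as ideal gases at 298.15 K and 1 atm each.

To reach a free energy of activation the electronic barrier is corrected for zero-point energy, for thermal enthalpy and, through minus the temperature times its change, for entropy.

In electronic energy the barrier is 4.3 kcal/mol, in free energy 13.3 kcal/mol: this step's correction comes to +9.0 kcal/mol.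

Two molecules become one unit at the saddle point, so free motion turns into vibration: the entropy term alone comes to +10.6 kcal/mol.

The class is counted over 53 steps: their median correction is +10.4 kcal/mol, and four in five of them fall between +9.5 kcal/mol and +11.4 kcal/mol; the step told here lies under that range.

The class's lesson for a further step: electronic barrier plus 10.4 kcal/mol for the barrier in free energy; a margin of 1.0 kcal/mol covered at least four in five counted steps.

Here: 14.7 kcal/mol by the sum, 13.3 kcal/mol by the calculation: 1.4 kcal/mol apart, outside the margin. With the geometries unchanged, a better level, ωB97M-V/def2-TZVP, gives this step an electronic barrier of 11.0 kcal/mol.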